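The two cases share one diene, `FC(F)(F)/[CH:5]=[CH:4]/[CH:2]=[CH2:7]`, in which the trifluoromethyl group stands on C5 and C7 is the unsubstituted methylene end. The aldehyde partner is `CN(C)C(=O)C[CH:6]=[O:1]` in the dimethylcarbamoyl member and `Fc1c(F)c(F)c(C[CH:6]=[O:1])c(F)c1F` in the pentafluorophenyl member. C6 and O1 are the carbonyl atoms of that aldehyde, and a methylene carbon joins C6 to the varied group. The dimethylcarbamoyl member is drawn as `FC(F)(F)/[CH:5]=[CH:4]/[CH:2]=[CH2:7].CN(C)C(=O)C[CH:6]=[O:1]>>CN(C)C(=O)C[C@@H:6]1[CH2:7][CH:2]=[CH:4][C@@H:5](C(F)(F)F)[O:1]1`, and the pentafluorophenyl member differs from it in that one group. Two bonds form, C7-C6 and C5-O1, and a six-membered ring closes. C6 gains a bond, and the varied group sits on the methylene carbon next to it, an atom that gains no bond.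

From these structures the forecaster pictured C6 taking on partial positive charge in the transition state. It reasoned that any group able to give electron density to C6 through space should ease the path. The forecaster expected the carbonyl oxygen of the dimethylcarbamoyl group to reach back toward C6 and offer electrostatic relief. The pentafluorophenyl group was expected to pull density from C6 by induction, and any contact of its ring with the diene should be weak by comparison. The forecaster concluded that the dimethylcarbamoyl member would have the lower barrier, and it guessed the size of the gap.

Unless something else is named, barriers are counted from the separated molecules and given in electronic energy, in the gas phase, at ωB97M-V/def2-TZVP//B3LYP-D3(BJ)/def2-SVP. On the direction of the effect, the blind forecast that the dimethylcarbamoyl member would have the lower barrier holds: the barrier in electronic energy above the separated molecules at ωB97M-V/def2-TZVP//B3LYP-D3(BJ)/def2-SVP in the gas phase for the pentafluorophenyl member, 26.7 kcal/mol, is higher than that for the dimethylcarbamoyl member, 23.4 kcal/mol. The blind forecast of 1.5 kcal/mol for the gap by which the dimethylcarbamoyl member would lie below the other, both barriers taken in electronic energy above the separated molecules at ωB97M-V/def2-TZVP//B3LYP-D3(BJ)/def2-SVP in the gas phase, came out 1.8 kcal/mol too small, which counts as a hit. Set side by side in the calculation, the barrier in electronic energy above the separated molecules at ωB97M-V/def2-TZVP//B3LYP-D3(BJ)/def2-SVP in the gas phase of the pentafluorophenyl member lies 3.3 kcal/mol above that of the dimethylcarbamoyl member.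

The next question concerns the transition states themselves. The optimised structures are exo in both members, with the reacting atoms in a ring of six atoms. The forming bond at the carbon next to the change is C7-C6, and the other forming bond is C5-O1. Bond orders are Wiberg bond orders in the IAO basis, at B3LYP-D3(BJ)/def2-SVP. For these two bonds, the two members are about the same in the C7-C6 distance, the C5-O1 distance, the share of its change in bond order that C7-C6 has made and the share of its change in bond order that C5-O1 has made, all at the transition state. As for the position along the path, the transition state is central in both members.

The step ends in the ring products `CN(C)C(=O)C[C@@H]1CC=C[C@@H](C(F)(F)F)O1` and `Fc1c(F)c(F)c(C[C@@H]2CC=C[C@@H](C(F)(F)F)O2)c(F)c1F`, and the reaction energy in electronic energy between the separate, relaxed molecules of the two sides at ωB97M-V/def2-TZVP//B3LYP-D3(BJ)/def2-SVP in the gas phase for the dimethylcarbamoyl member, -29.6 kcal/mol, and that for the pentafluorophenyl member, -30.1 kcal/mol, are about the same. A final comparison returns to the barriers: the barrier in electronic energy above the separated molecules at B3LYP-D3(BJ)/def2-SVP in the gas phase for the pentafluorophenyl member, 19.6 kcal/mol, is higher than that for the dimethylcarbamoyl member, 15.8 kcal/mol.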